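In `CO[C:1](C)=[C:8]=O.C1CC([CH:5]=[O:2])C1>>CO[C@@:1]1(C)[C:8](=O)[O:2][C@H:5]1C1CCC1`, a methoxy group and a methyl group sit on C1, and a cyclobutane ring sits on C5. The step drawn here, read from left to right, is a [2+2] cycloaddition of a ketene with a carbonyl compound to a beta-lactone.

What is each molecule? On the left stands the ketene `CO[C:1](C)=[C:8]=O`, in which C8 is double-bonded to C1 and to an oxygen atom. Beside it stands the aldehyde `[O:2]=[CH:5]C1CCC1`, whose carbonyl carbon C5 carries one hydrogen and is double-bonded to O2. On the right stands the beta-lactone `CO[C@@]1(C)C(=O)O[C@H]1C1CCC1`.

Which bonds are new on the product side? C1-C5 forms, joining the ketene carbon that bears the methoxy group to the aldehyde carbon. C8-O2 forms, joining the other ketene carbon to the aldehyde oxygen.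

What becomes of the double bonds between the reacting atoms of each partner? C1-C8 drops to a single bond, and C5-O2 drops to a single bond.

What does the product look like at these atoms? Its lactone ring has four members. C8 is the carbonyl carbon of the lactone, O2 is its ring oxygen, and C1 and C5 are the remaining ring atoms. The product is drawn with a defined configuration at C1 and at C5.

The comparison is of electronic energies in the gas phase; the geometries come from B3LYP-D3(BJ)/def2-SVP and stay the same at both levels; each reaction energy is taken between the separate, relaxed molecules of the two sides.

This step's reaction energy reads -37.2 kcal/mol at B3LYP/def2-SVP and -44.2 kcal/mol at B3LYP-D3(BJ)/def2-SVP, a shift of -7.0 kcal/mol.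

Among the 383 steps counted for this class, shifts run from -7.2 kcal/mol to -4.3 kcal/mol in eight cases of ten, with a median of -5.6 kcal/mol; this step is among those counted and lies inside that span.

For a further step in this class, take 5.6 kcal/mol off its reaction energy at B3LYP/def2-SVP to estimate the one at B3LYP-D3(BJ)/def2-SVP, give or take 1.6 kcal/mol, as far as that span reaches from the median; it is the shift's spread that the margin measures: how near either level comes to the true value is another matter.

For this step the rule yields -37.2 kcal/mol less 5.6 kcal/mol, that is -42.8 kcal/mol, against -44.2 kcal/mol at B3LYP-D3(BJ)/def2-SVP; the difference, 1.4 kcal/mol, is inside the margin.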